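Let us begin with what the forecaster could see and what it could not. It had the drawn structures, the bonds that change, the level, the medium and the question, and every number of the calculation stayed hidden from it. We put the step on the board: `CC/[N:7]=[C:1](\C)[O:9][C:6](=O)c1ccc(C(F)(F)F)cc1>>CC[N:7]([C:1](C)=[O:9])[C:6](=O)c1ccc(C(F)(F)F)cc1`. As drawn, from left to right, this step is a Mumm rearrangement.

Let us read the drawing slowly. On the left, N7 carries the ethyl group and is double-bonded to C1. C1 also carries a methyl group and O9, and O9 is joined to C6, the carbonyl carbon of a benzoyl unit whose ring bears a trifluoromethyl group. On the right, N7 has three single bonds: to the ethyl group, to C1 and to C6. So N7-C6 forms and O9-C6 breaks, while C1-O9 rises to a double bond and C1-N7 drops to a single bond.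

Now we follow the forecaster's reasoning. The forecaster pictured the lone pair of N7 attacking C6 as O9-C6 gives way, all through a single cyclic arrangement of N7, C1, O9 and C6. It reasoned that the trifluoromethyl group should make C6 easier to approach and O9 readier to leave. The forecaster argued that the lone pair would have to reach C6 at an angle away from the ideal approach to a carbonyl. The forecaster expected that awkward reach to be the price of the barrier. At the saddle point, C6 should look close to tetrahedral with both partial bonds stretched. The forecaster reasoned that bond breaking should lag slightly behind bond formation in an acyl transfer, and it reasoned that O9-C6 should be the shorter of the two partial bonds. The forecaster expected the imide to lie below the reactant, and it concluded that the saddle point should sit balanced between the two ends.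

We turn to the height of the climb. Here the level is ωB97M-V/def2-TZVP//B3LYP-D3(BJ)/def2-SVP in the gas phase, energies are told in free energy (harmonic, 1 atm) and a barrier is measured from the reactant at its lowest located minimum, save where something else is named. Level after level on the same structures (the saddle point and the minima on both sides, from B3LYP-D3(BJ)/def2-SVP), the barrier in free energy (harmonic, 1 atm) above the reactant at its lowest located minimum in the gas phase reads 19.2 kcal/mol at B3LYP-D3(BJ)/def2-SVP, 20.8 kcal/mol at B3LYP/6-31G(d), 19.4 kcal/mol at ωB97X-D/6-311+G(d,p), 19.6 kcal/mol at ωB97X-D/def2-SVP and 20.1 kcal/mol at ωB97M-V/def2-TZVP. The blind forecast of 24.0 kcal/mol for the barrier in free energy (harmonic, 1 atm) above the reactant at its lowest located minimum at ωB97M-V/def2-TZVP//B3LYP-D3(BJ)/def2-SVP in the gas phase was 3.9 kcal/mol too high. For the step from end to end, the calculation places a reaction energy of -10.6 kcal/mol between the reactant and the product, each at its lowest located minimum, in free energy (harmonic, 1 atm) at ωB97M-V/def2-TZVP//B3LYP-D3(BJ)/def2-SVP in the gas phase.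

Let us go to the geometry at the top of the climb, with the forming bond on the left of our sketch. Here we write down an N7-C6 distance of 1.41 Å at the product end of the path and an N7-C6 distance of 1.84 Å at the transition state. The forecast of 1.95 Å for N7-C6 was 0.11 Å too long, which counts as a hit. For the breaking bond we note an O9-C6 distance of 1.39 Å at the reactant end of the path and an O9-C6 distance of 1.71 Å at the transition state. The forecast of 1.85 Å for O9-C6 was 0.14 Å too long, which counts as a hit.

How far have the electrons moved, and how far have the bonds come? Charges are IAO charges and bond orders are Wiberg bond orders in the IAO basis, at B3LYP-D3(BJ)/def2-SVP. On nitrogen we compare a charge of -0.33 e on N7 at the reactant end of the path with a charge of -0.25 e on N7 at the transition state. On the oxygen that departs from C6 we compare a charge of -0.35 e on O9 at the reactant end of the path with a charge of -0.43 e on O9 at the transition state. Around C1 we find C1-O9 with a bond order of 1.26 and C1-N7 with a bond order of 1.57. At C6 the two bonds that change stand as N7-C6 with a bond order of 0.46 and O9-C6 with a bond order of 0.52. N7-C6 has made 42% of its change in bond order, and O9-C6 has made 44% of its change in bond order. The two forming and breaking bonds have made 43% of their change in bond order on average. The blind forecast that the transition state would be central holds: the transition state is central.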